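What happens to these two molecules in this step, and how large is its barrier?

Let us start from the drawing: `CC(=O)[C:2]#[N+:8][O-:9].CC(C)(Br)[CH:3]=[O:1]>>CC(=O)[C:2]1=[N:8][O:9][C@H:3](C(C)(C)Br)[O:1]1`.

As drawn, from left to right, this step is a 1,3-dipolar cycloaddition of a nitrile oxide to a carbonyl group.

Take the nitrile oxide. C2 is its carbon end, and it bears an acetyl group, so a ketone carbonyl stands directly next to this reacting atom. A triple bond joins C2 to N8. N8 carries the formal positive charge, and O9, at the other end of the chain, carries the formal negative charge.

Now take the aldehyde. C3 is its carbonyl carbon, joined to O1 by a double bond, and it carries one hydrogen. Next to C3 stands a carbon that bears two methyl groups and a bromine atom. That carbon stays outside the bond changes, as does the acetyl group, and each passes into the product as drawn. Every atom of both reactants stands in the product.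

Now read the changes off the labels. Two bonds form, and each is a carbon-oxygen bond: the aldehyde oxygen O1 bonds to the nitrile oxide carbon C2, and the nitrile oxide oxygen O9 bonds to the aldehyde carbon C3. C2-O1 forms, and O9-C3 forms. The C2-N8 triple bond drops to a double bond, and O1-C3 drops to a single bond. The formal charges on N8 and O9 are gone from the drawn product, which is a neutral molecule.

What is new in the product is a ring that runs C2, N8, O9, C3, O1. C2 keeps its acetyl group, and C3, now bonded to two oxygens, is a stereocentre as drawn.

B3LYP-D3(BJ)/def2-SVP for energies, geometries and harmonic frequencies alike, ideal gases at 298.15 K and 1 atm each; in this class two molecules meet at the saddle point, and barriers count from the separated molecules. Added here are the changes in zero-point energy and thermal enthalpy and the entropy term, which is minus the temperature times the change in entropy. 7.1 kcal/mol in electronic energy, 21.4 kcal/mol in free energy: a correction of +14.3 kcal/mol. The entropy term alone comes to +14.0 kcal/mol: at the saddle point two molecules move as one unit, and free motion has turned into vibration. Four in five of 47 counted reactions of the class show a correction from +12.7 kcal/mol to +14.8 kcal/mol, median +13.7 kcal/mol; here it lies inside that range. What to try on a further reaction of the class: add 13.7 kcal/mol, allow a margin of 1.1 kcal/mol; at least four cases in five stayed inside that. Here: 7.1 kcal/mol plus 13.7 kcal/mol makes 20.8 kcal/mol, against 21.4 kcal/mol computed: 0.6 kcal/mol apart, inside the margin.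

How often such an estimate holds was counted on some computed cases of the class; for further cases it may hold less often.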